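`C/[CH:5]=[C:3](/O)[C:1](O)(O)[CH:4]=O`

Let us start with what stands on the board, atom by atom. C1 carries two hydroxyl groups and the formyl carbon C4. Its neighbour C3 carries one hydroxyl group and is double-bonded to C5. C5 carries a methyl group and one hydrogen. C4 holds its aldehyde oxygen and a hydrogen of its own. We write the whole change out as `C/[CH:5]=[C:3](/O)[C:1](O)(O)[CH:4]=O>>C[C@@H:5]([CH:4]=O)[C:3](O)=[C:1](O)O`.

Reading across the arrow, C1-C4 breaks and C4-C5 forms, so the formyl group moves from C1 to C5. C3-C5 drops to a single bond and C1-C3 rises to a double bond. No hydrogen moves, and no carbon-oxygen bond changes. On the right, the three hydroxyl groups all sit on the new double bond, and C5 is drawn with a defined configuration. The atoms C1, C3, C5 and C4 are the reacting ones, and the transition state holds them in a ring of four atoms.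

Let us follow the reasoning a forecaster would give from these structures alone. The forecaster reasoned that the transition state should carry the breaking and the forming bond at once, and that the whole change should run in a single stage. The forecaster expected the three hydroxyl groups to push electron density into the developing double bond between C1 and C3. It reasoned that the leaving end should be strongly stabilised. The forecaster argued that the formyl group would gain little from early bonding to the plain carbon C5. The forecaster concluded that cleavage of C1-C4 should run ahead of formation of C4-C5. It pictured a loosely bound formyl unit at the saddle point. The forecaster judged the transition state to sit midway along the path. The forecaster argued that partial dissociation of the formyl fragment should be expensive, and that the hydroxyl groups should lower that cost without removing it.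

Now we put numbers on the board, and we fix the convention: energies are given in electronic energy at B3LYP-D3(BJ)/def2-SVP in the gas phase, unless something else is named, and a barrier is counted from the minimum at the reactant end of the path. Bond orders come in as well, and the bond orders are of Wiberg's kind, in the IAO basis.

Let us look at the two distances from C4, to C1 and to C5, near the start of the stretch. 2% into the stretch of the path in which the bonds change, the electronic energy at B3LYP-D3(BJ)/def2-SVP in the gas phase stands at 11.5 kcal/mol above the minimum at the reactant end of the path; C4-C5 is 2.53 Å long (bond order 0.10), C1-C4 is 1.55 Å long (0.89).

Now we move up to the top of the climb. Where does the transition state lie? The transition state lies at 52% of the stretch of the path in which the bonds change. On its place along the path, the blind forecast that the transition state would be central holds: judged by how far the bond changes have come, the transition state is central. Again we look at the two distances from C4. 52% into the stretch of the path in which the bonds change, the electronic energy at B3LYP-D3(BJ)/def2-SVP in the gas phase stands at 40.7 kcal/mol above the minimum at the reactant end of the path; C4-C5 is 1.82 Å long (bond order 0.61), C1-C4 is 1.76 Å long (0.62). The formyl unit is thus bound more tightly at the saddle point than the forecaster pictured. At 52% of that stretch the path is not yet at its end: the energy there lies 44.5 kcal/mol above the minimum at the product end of the path. The step has a -3.8 kcal/mol reaction energy in electronic energy between the minima at the two ends of the path at B3LYP-D3(BJ)/def2-SVP in the gas phase.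

How high is the climb? The calculation gives a 40.7 kcal/mol barrier in electronic energy above the minimum at the reactant end of the path at B3LYP-D3(BJ)/def2-SVP in the gas phase. Beside it stands a 42.3 kcal/mol barrier in electronic energy above the minimum at the reactant end of the path at ωB97M-V/def2-TZVP//B3LYP-D3(BJ)/def2-SVP in the gas phase. The blind forecast of 37.0 kcal/mol for the barrier in electronic energy above the minimum at the reactant end of the path at B3LYP-D3(BJ)/def2-SVP in the gas phase was 3.7 kcal/mol too low.

Do the two bonds at C4 change together, or one after the other? C4-C5 reaches half of its change at 46% of the stretch of the path in which the bonds change, and C1-C4 reaches half of its change at 60% of that stretch. Turning to the sequence, the blind forecast that C1-C4 would change before C4-C5 along the path has the numbers leaning against it: they put C4-C5 ahead, though not by enough on every measure for a firm call.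

That leaves the shape of the whole path on our board: the forecast that the path would run in one stage holds: the path has a single stage.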